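The forecaster could see two drawn molecules, the two bonds that change, and the method to be used. It could see no energy, no length and no charge from the calculation. The drawings are simple enough. One molecule is `CC(C)[O-:5]`, an alkoxide whose oxygen O5 carries the formal negative charge and sits on a carbon with two methyl groups. The other is `CC1(C)[CH2:3][O:1]1`, a three-membered ring made of O1, the methylene carbon C3 and a carbon that bears two methyl groups. In the product `CC(C)[O:5][CH2:3]C(C)(C)[O-:1]` the ring is gone. O5-C3 forms, C3-O1 breaks, and the formal negative charge now sits on O1, attached to the carbon with the two methyl groups. For the labels, the whole change reads `CC(C)[O-:5].CC1(C)[CH2:3][O:1]1>>CC(C)[O:5][CH2:3]C(C)(C)[O-:1]`.

From these drawings the forecaster reasoned that O5 would come at C3 from the side opposite O1, in a displacement at a saturated carbon. It expected the opening of the small ring to supply the driving force and to make O1 a leaving group that an ordinary ether oxygen would never be. The two methyl groups on the neighbouring ring carbon should, in the forecaster's view, cost next to nothing at the transition state. The forecaster thought that the branched group on O5 would blunt the nucleophile somewhat. It reasoned that an anion meeting a neutral ring, with the charge merely passing from one oxygen to the other, should face a moderate climb from the encounter complex. The forecaster judged that the product alkoxide would be about as stable as the starting one, and it expected energy to be released by the ring opening. From that balance the forecaster concluded that the transition state would be central. At that point the forming bond was expected to be still long, and the ring bond was expected to be clearly stretched from its resting value.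

Now to the computed result, beginning with names: partner A is `CC(C)[O-:5]`, which bears O5, and partner B is `CC1(C)[CH2:3][O:1]1`, which bears O1 and C3. The geometry comes before any energy. The ring bond starts with a C3-O1 distance of 1.44 Å at the reactant end of the path, and the new ether bond ends with an O5-C3 distance of 1.42 Å at the product end of the path. Between those two ends lies the saddle point, where the optimised structure has an O5-C3 distance of 2.15 Å at the transition state. On this contact, the forecast of 2.30 Å for O5-C3 was 0.15 Å too long, which counts as a hit. The bond inside the ring is the other one to look at, and the same structure shows a C3-O1 distance of 1.78 Å. The forecast of 1.92 Å for C3-O1 was 0.14 Å too long, which counts as a hit.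

A length alone does not tell how much bonding is there, and for that a convention is needed: charges are IAO charges and bond orders are Wiberg bond orders in the IAO basis, at B3LYP-D3(BJ)/ma-def2-SVP (with p functions on hydrogen). With these definitions the saddle point shows a bond order of 0.27 for O5-C3 at the transition state and a bond order of 0.58 for C3-O1. Put on the scale from reactant to product, O5-C3 has covered 29% of the way to its product bond order, and C3-O1 has covered 40% of the way to its product bond order. Over the pair, the two forming and breaking bonds have made 34% of their change in bond order on average. As to where the saddle point lies along the way, the blind forecast that the transition state would be central does not hold: this is an early transition state.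

The charge can be followed on the two oxygens. The calculation starts from O5 with a charge of -1.01 e at the reactant end of the path and arrives at O5 with a charge of -0.83 e at the transition state. At the other end of the three-atom line it finds O1 with a charge of -0.49 e at the reactant end of the path and then O1 with a charge of -0.71 e at the transition state. Counted by molecule, partner A has given up 0.23 e of charge at the transition state.

What remains is the price of getting there. A word on bookkeeping: energies are given in electronic energy at ωB97M-V/def2-TZVP//B3LYP-D3(BJ)/ma-def2-SVP (with p functions on hydrogen) in a conductor-like polarizable continuum model of methanol, unless something else is named, and a barrier is counted from the complex of the two partners; the geometries were optimised in that medium too. From one end of the path to the other the calculation finds a reaction energy of -22.5 kcal/mol in electronic energy between the minima at the two ends of the path at ωB97M-V/def2-TZVP//B3LYP-D3(BJ)/ma-def2-SVP (with p functions on hydrogen) in a conductor-like polarizable continuum model of methanol. The choice of functional matters for the climb: keeping the structures of the saddle point and of the minima on both sides as B3LYP-D3(BJ)/ma-def2-SVP (with p functions on hydrogen) gave them, the barrier in electronic energy above the complex of the two partners in a conductor-like polarizable continuum model of methanol is 14.1 kcal/mol at B3LYP-D3(BJ)/ma-def2-SVP (with p functions on hydrogen), 17.8 kcal/mol at M06-2X/def2-TZVP, 14.6 kcal/mol at PBE0-D3(BJ)/def2-TZVP, 16.7 kcal/mol at ωB97X-D/def2-TZVP and 15.1 kcal/mol at ωB97M-V/def2-TZVP. The blind forecast of 18.0 kcal/mol for the barrier in electronic energy above the complex of the two partners at ωB97M-V/def2-TZVP//B3LYP-D3(BJ)/ma-def2-SVP (with p functions on hydrogen) in a conductor-like polarizable continuum model of methanol was 2.9 kcal/mol too high.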